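`CC(=O)[C@@H:4]([CH2:2]C(C)C)[O:5][CH:8]=[O:1]`

C4 carries an acetyl group, one hydrogen and the oxygen O5 of a formate ester. Its neighbour C2 is a methylene carbon with H2 as one of its hydrogens and an isopropyl group as its other substituent. O5 is joined to C8, and C8 bears the carbonyl oxygen O1. The reaction as drawn is `CC(=O)[C@@H:4]([CH2:2]C(C)C)[O:5][CH:8]=[O:1]>>CC(=O)/[CH:4]=[CH:2]/C(C)C.[O:5]=[CH:8][OH:1]`. As drawn, from left to right, this step is an ester pyrolysis (syn elimination of an acid from a carboxylic or carbonic ester). H2-O1 forms, H2-C2 breaks and C4-O5 breaks. C2-C4 gains double-bond character, O5-C8 gains double-bond character and C8-O1 drops to a single bond. At the transition state the reacting atoms form a ring of six atoms, and the acetyl carbonyl group is s-cis to the forming C2-C4 double bond.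

The forecaster reasoned that O1 would be a good proton acceptor and that the alkyl substituent on C2 would slightly loosen H2. It expected H2-C2 to change before H2-O1. The forecaster assumed that the ketone next to C4 would open no lower-energy route for this set of bonds. The cyclic transition state should demand considerable geometric distortion and partial charge separation. The barrier was expected to stay in the usual range for a secondary formate. The forecaster pictured a central transition state. The path should pass through a single concerted stage.

What follows is electronic energy at B3LYP-D3(BJ)/def2-SVP in the gas phase, with each barrier counted from the minimum at the reactant end of the path, wherever nothing else is named. By bond order is meant the Wiberg bond order in the IAO basis, by charge the IAO charge. For C4-O5 and the two bonds to H2, 27% into the stretch of the path in which the bonds change, the electronic energy at B3LYP-D3(BJ)/def2-SVP in the gas phase stands at 30.8 kcal/mol above the minimum at the reactant end of the path; H2-O1 is 1.77 Å long (bond order 0.05), H2-C2 is 1.09 Å long (0.85), C4-O5 is 1.79 Å long (0.71). Where does the transition state lie? The transition state is reached at 71% of the stretch of the path in which the bonds change. Returning to H2 and C4-O5 at that saddle point, 71% into the stretch of the path in which the bonds change, the electronic energy at B3LYP-D3(BJ)/def2-SVP in the gas phase stands at 45.7 kcal/mol above the minimum at the reactant end of the path; H2-O1 is 1.38 Å long (bond order 0.30), H2-C2 is 1.26 Å long (0.51), C4-O5 is 2.07 Å long (0.32). The climb comes out as a 51.4 kcal/mol barrier at ωB97M-V/def2-TZVP//B3LYP-D3(BJ)/def2-SVP in the gas phase, in electronic energy, above the minimum at the reactant end of the path. The path's own profile shows a 45.7 kcal/mol barrier at B3LYP-D3(BJ)/def2-SVP in the gas phase, in electronic energy, above the minimum at the reactant end of the path. The blind forecast of 44.0 kcal/mol for the barrier in electronic energy above the minimum at the reactant end of the path at B3LYP-D3(BJ)/def2-SVP in the gas phase turned out 1.7 kcal/mol too low, which counts as a hit. As to the place of the saddle point, the blind forecast that the transition state would be central holds: judged by how far the bond changes have come at the transition state, 51% on average (under 40% early, over 60% late), the transition state is central; the per cent of the stretch says where it lies on the way, which is another measure.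

Do H2-C2 and H2-O1 change together or one after the other? At the transition state, H2-C2 and H2-O1 are about equally far along. Along the path, H2-C2 is half changed at 73% of the stretch of the path in which the bonds change, and H2-O1 is half changed at 73% of that stretch. For the carbon-oxygen bond to O5, C4-O5 is half changed at 63% of that stretch. On the sequence at H2, the blind forecast that H2-C2 would change before H2-O1 along the path stays open: the calculation does not settle it. The forecast that the path would run in one stage holds: the path runs in one stage. At 71% of the stretch of the path in which the bonds change, the path is not yet at its end: the energy there lies 45.5 kcal/mol above the minimum at the product end of the path. The step has a reaction energy of 0.2 kcal/mol at B3LYP-D3(BJ)/def2-SVP in the gas phase, in electronic energy, between the minima at the two ends of the path.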